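Which carbon of `O=C/C=C/Cl`, the one with the formyl group or the one with the chlorine, ends up bonded to the methylene end of `C=C/C=C\OC`?

The structures settle what they can. `CO/[CH:4]=[CH:3]\[CH:7]=[CH2:6]` has the methoxy group on C4, then C3, then C7, and ends in the methylene carbon C6. `O=C/[CH:1]=[CH:8]/Cl` carries the formyl group on C1 and the chlorine on C8. The ortho pairing joins C6 to C8 and C4 to C1: `CO/[CH:4]=[CH:3]\[CH:7]=[CH2:6].O=C/[CH:1]=[CH:8]/Cl>>CO[C@@H:4]1[CH:3]=[CH:7][CH2:6][C@H:8](Cl)[C@H:1]1C=O`. The meta pairing joins C6 to C1 and C4 to C8: `CO/[CH:4]=[CH:3]\[CH:7]=[CH2:6].O=C/[CH:1]=[CH:8]/Cl>>CO[C@@H:4]1[CH:3]=[CH:7][CH2:6][C@@H:1](C=O)[C@@H:8]1Cl`. In both pairings two new bonds form and a six-membered ring closes. C3-C4, C6-C7 and C1-C8 each drop to a single bond, and C7-C3 rises to a double bond. The drawing leaves a second fork open. Each pairing goes by two names, endo and exo, with the same bonds changing under both: four paths start from one pair of molecules. Their products are `CO[C@@H]1C=CC[C@H](Cl)[C@H]1C=O` for endo ortho, `CO[C@@H]1C=CC[C@@H](C=O)[C@@H]1Cl` for endo meta, `CO[C@@H]1C=CC[C@H](C=O)[C@H]1Cl` for exo meta and `CO[C@@H]1C=CC[C@@H](Cl)[C@@H]1C=O` for exo ortho.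

A sceptic wants three things from each path: the state of the bonds at the transition state, the height of the barrier, and some mark that separates one transition state from another. Before any bond is judged, the measure has to be fixed: bond orders are Wiberg bond orders in the IAO basis, at B3LYP-D3(BJ)/def2-SVP.

How far have the two new bonds come on the endo ortho path? C6-C8 stands at 53% of its change in bond order at the transition state of the endo ortho path, and C4-C1 stands at 17% of its change in bond order. The two forming bonds have made 35% of their change in bond order on average.

The same question goes to the endo meta path, where the new bonds are the other pair. C6-C1 stands at 35% of its change in bond order at the transition state of the endo meta path, and C4-C8 stands at 42% of its change in bond order. The two forming bonds have made 38% of their change in bond order on average.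

Now the exo name, beginning with the meta pairing. C6-C1 stands at 31% of its change in bond order at the transition state of the exo meta path, and C4-C8 stands at 42% of its change in bond order. The two forming bonds have made 37% of their change in bond order on average.

There remains the exo ortho path, with the bonds of the ortho pairing again. C6-C8 stands at 52% of its change in bond order at the transition state of the exo ortho path, and C4-C1 stands at 13% of its change in bond order. The two forming bonds have made 33% of their change in bond order on average.

These percentages describe bonds and carry no energy. Energy needs a convention, stated once. Unless something else is named, an energy here is an electronic energy at ωB97M-V/def2-TZVP on geometries from B3LYP-D3(BJ)/def2-SVP in the gas phase, and a barrier is counted from the separated molecules. How high does each transition state stand? In rising order of the barrier in electronic energy above the separated molecules at ωB97M-V/def2-TZVP//B3LYP-D3(BJ)/def2-SVP in the gas phase: the endo ortho path, 18.1 kcal/mol; the exo ortho path, 19.6 kcal/mol; the exo meta path, 21.0 kcal/mol; the endo meta path, 23.0 kcal/mol.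

One question stays open: with the same bonds changing, what gap goes with the endo and exo names alone? Inside the ortho pairing, the barrier in electronic energy above the separated molecules at ωB97M-V/def2-TZVP//B3LYP-D3(BJ)/def2-SVP in the gas phase of the exo ortho path lies 1.5 kcal/mol above that of the endo ortho path. The endo ortho path is favoured over the exo ortho path, of the paths computed.

And across the two pairings? The barrier in electronic energy above the separated molecules at ωB97M-V/def2-TZVP//B3LYP-D3(BJ)/def2-SVP in the gas phase of the endo ortho path lies 2.9 kcal/mol below that of the exo meta path. The endo name under the meta pairing needs its own line. The barrier in electronic energy above the separated molecules at ωB97M-V/def2-TZVP//B3LYP-D3(BJ)/def2-SVP in the gas phase of the endo meta path lies 4.9 kcal/mol above that of the endo ortho path. Between them the paths show a range of 4.9 kcal/mol between the lowest and the highest value of the barrier in electronic energy above the separated molecules at ωB97M-V/def2-TZVP//B3LYP-D3(BJ)/def2-SVP in the gas phase in the series.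

What differs between the transition states themselves? One measure is how evenly the two new bonds are forming. In rising order of the synchronicity at the transition state: the exo ortho path, 0.40; the endo ortho path, 0.49; the exo meta path, 0.86, and the endo meta path, 0.91, about the same. The position along the path is another thing to ask about. The transition state is early in all four paths. Inside the ortho pairing, which of the two new bonds has come further? C6-C8 is further along than C4-C1 at the transition state of the endo ortho path, and C6-C8 is further along than C4-C1 at the transition state of the exo ortho path.

What lies on the far side of each barrier? The products have to be set against the starting molecules as well. The endo ortho product comes with a reaction energy on the endo ortho path of -43.2 kcal/mol in electronic energy between the separate, relaxed molecules of the two sides at ωB97M-V/def2-TZVP//B3LYP-D3(BJ)/def2-SVP in the gas phase. Its exo partner comes with a reaction energy on the exo ortho path of -43.5 kcal/mol in electronic energy between the separate, relaxed molecules of the two sides at ωB97M-V/def2-TZVP//B3LYP-D3(BJ)/def2-SVP in the gas phase. The exo meta product has a reaction energy on the exo meta path of -44.0 kcal/mol in electronic energy between the separate, relaxed molecules of the two sides at ωB97M-V/def2-TZVP//B3LYP-D3(BJ)/def2-SVP in the gas phase. The endo meta product has a reaction energy on the endo meta path of -42.9 kcal/mol in electronic energy between the separate, relaxed molecules of the two sides at ωB97M-V/def2-TZVP//B3LYP-D3(BJ)/def2-SVP in the gas phase.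

One last question concerns the method behind the geometries: what barriers does it give for the same four structures? The endo ortho path shows a barrier on the endo ortho path of 10.2 kcal/mol in electronic energy above the separated molecules at B3LYP-D3(BJ)/def2-SVP in the gas phase. For the exo ortho path the calculation has a barrier on the exo ortho path of 11.5 kcal/mol in electronic energy above the separated molecules at B3LYP-D3(BJ)/def2-SVP in the gas phase. The exo meta path comes to a barrier on the exo meta path of 13.0 kcal/mol in electronic energy above the separated molecules at B3LYP-D3(BJ)/def2-SVP in the gas phase. The endo meta path shows a barrier on the endo meta path of 16.0 kcal/mol in electronic energy above the separated molecules at B3LYP-D3(BJ)/def2-SVP in the gas phase.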